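Which groups sit on the reacting atoms? The step is drawn as `FC(F)(F)c1cccc([C:6]#[N+:9][O-:1])c1.FC(F)(F)[C:7]#[CH:3]>>FC(F)(F)c1cccc(-[c:6]2[n:9][o:1][c:7](C(F)(F)F)[cH:3]2)c1`. C6 carries a benzene ring with a trifluoromethyl group in the meta position, and it is bonded to N9, which carries O1. On the other partner, C7 carries a trifluoromethyl group and C3 carries a hydrogen. The step drawn here, read from left to right, is a 1,3-dipolar cycloaddition of a nitrile oxide to an alkyne.

Which bonds must appear? Two bonds form, C6-C3 and O1-C7. The product holds a five-membered ring made of C6, N9, O1, C7 and C3.

How high should the climb be? The forecaster reasoned that the electron-poor alkyne should help. It assumed that the aryl group would be weakly conjugated with the dipole. The forecaster thought that this conjugation would hurt slightly.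

And what should the whole step release? The forecaster reasoned that two pi bonds would be traded for two sigma bonds. It expected the new ring to bring a further gain. The forecaster judged that the trifluoromethyl groups would change this gain only slightly.

What does the saddle point cost? From here on, unless the sentence names something else, read every energy as electronic energy at ωB97M-V/def2-TZVP on geometries from B3LYP-D3(BJ)/def2-SVP in the gas phase and every barrier as measured from the separated molecules. The calculation arrives at a barrier of 12.8 kcal/mol at ωB97M-V/def2-TZVP//B3LYP-D3(BJ)/def2-SVP in the gas phase, in electronic energy, above the separated molecules. The blind forecast of 14.0 kcal/mol for the barrier in electronic energy above the separated molecules at ωB97M-V/def2-TZVP//B3LYP-D3(BJ)/def2-SVP in the gas phase came out 1.2 kcal/mol too high, which counts as a hit.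

What becomes of that figure in other kinds of energy? Zero-point energy is the vibrational energy that a molecule keeps even at absolute zero. With that term included, the climb comes out as a barrier of 13.2 kcal/mol at ωB97M-V/def2-TZVP//B3LYP-D3(BJ)/def2-SVP in the gas phase, in electronic energy with zero-point energy, above the separated molecules. Enthalpy gives a barrier of 13.0 kcal/mol at ωB97M-V/def2-TZVP//B3LYP-D3(BJ)/def2-SVP in the gas phase, in enthalpy, above the separated molecules. Next comes a barrier of 24.7 kcal/mol at ωB97M-V/def2-TZVP//B3LYP-D3(BJ)/def2-SVP in the gas phase, in free energy (harmonic, 1 atm), above the separated molecules. Treating the low modes after Grimme brings a barrier of 26.2 kcal/mol at ωB97M-V/def2-TZVP//B3LYP-D3(BJ)/def2-SVP in the gas phase, in free energy (low modes after Grimme, 1 atm), above the separated molecules. The other standard state gives a barrier of 22.8 kcal/mol at ωB97M-V/def2-TZVP//B3LYP-D3(BJ)/def2-SVP in the gas phase, in free energy (harmonic, 1 M), above the separated molecules and a barrier of 24.3 kcal/mol at ωB97M-V/def2-TZVP//B3LYP-D3(BJ)/def2-SVP in the gas phase, in free energy (low modes after Grimme, 1 M), above the separated molecules.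

What do other levels say on the same structures? On the geometries optimised at B3LYP-D3(BJ)/def2-SVP, the saddle point's and those of the minima on both sides, the barrier in electronic energy above the separated molecules in the gas phase comes to 9.1 kcal/mol at B3LYP-D3(BJ)/def2-SVP, 7.3 kcal/mol at B3LYP-D3(BJ)/6-31G(d), 11.1 kcal/mol at PBE0-D3(BJ)/def2-TZVP and 12.8 kcal/mol at ωB97M-V/def2-TZVP. The next two comparisons start from the level of the geometries. Set against B3LYP-D3(BJ)/def2-SVP, B3LYP-D3(BJ)/6-31G(d)//B3LYP-D3(BJ)/def2-SVP lowers the barrier, counted from the separated molecules, by 1.8 kcal/mol; both barriers are in electronic energy in the gas phase. Set against B3LYP-D3(BJ)/def2-SVP, PBE0-D3(BJ)/def2-TZVP//B3LYP-D3(BJ)/def2-SVP raises the barrier, counted from the separated molecules, by 2.0 kcal/mol; both barriers are in electronic energy in the gas phase.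

Where does the step lead? The path ends with a -82.4 kcal/mol reaction energy at ωB97M-V/def2-TZVP//B3LYP-D3(BJ)/def2-SVP in the gas phase, in electronic energy, between the minima at the two ends of the path. The geometry's own level gives a -76.2 kcal/mol reaction energy at B3LYP-D3(BJ)/def2-SVP in the gas phase, in electronic energy, between the minima at the two ends of the path. The separated species show a -87.3 kcal/mol reaction energy at ωB97M-V/def2-TZVP//B3LYP-D3(BJ)/def2-SVP in the gas phase, in electronic energy, between the separate, relaxed molecules of the two sides. On the energy of the whole reaction, the blind forecast of -70.0 kcal/mol for the reaction energy in electronic energy between the separate, relaxed molecules of the two sides at ωB97M-V/def2-TZVP//B3LYP-D3(BJ)/def2-SVP in the gas phase came out 17.3 kcal/mol too high.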